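Problem: for the step `O=C(N[CH2:7][CH3:2])[O+:6]=[CH-:5]>>O=C1N[CH2:7][C@H:5]([CH3:2])[O:6]1`, how high is the barrier, and how long are C2-C7, C2-C5 and C5-C7 at the transition state? The convention for the answer is this: unless something else is named, an energy here is an electronic energy with zero-point energy at ωB97X-D3/def2-TZVP in the gas phase, and a barrier is counted from the reactant as the data set optimised it. The energies at ωB97X-D3/def2-TZVP are those of the data set of Grambow, Pattanaik and Green; the set checked that the motion of the imaginary mode fits the bonds that change and reports no path followed down from the saddle point; bond orders, charges and any energy named at B3LYP-D3(BJ)/def2-SVP are ours, on the data set's geometries. The data set lists this step in the opposite direction: the side told here as the reactant is the one that it lists as the product, and the barrier told here is counted from the data set's own energies of the saddle point and of that side.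

Solution. Begin with the drawn structures. The reactant `[CH-:5]=[O+:6]C(=O)N[CH2:7][CH3:2]` is an open chain. C5 stands at one end of it, carries a formal negative charge and is drawn with a double bond to the positively charged O6. O6 is bonded to the carbonyl carbon, that carbon to the nitrogen, the nitrogen to the methylene carbon C7, and C7 to the methyl carbon C2. The product `[CH3:2][C@H:5]1[CH2:7]NC(=O)[O:6]1` is a ring of five atoms: O6, the carbonyl carbon, the nitrogen, C7 and C5. The methyl carbon C2 sits on C5 in the product and is bonded to C7 in the reactant alone. Three bonds must therefore change. C2-C7 breaks. C2-C5 forms. C5-C7 forms and gives the ring. The three reacting atoms C2, C5 and C7 make a ring of three atoms at the transition state, and there is one product molecule.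

What would one expect from the structures alone? The forecaster pictured C5 as a carbene carbon stabilised by the neighbouring oxygen, and it reasoned that such a carbon should be reluctant to attack a saturated bond between two carbons. The forecaster argued that this bond should be a poor partner and a strong one to break, and that a methyl group should bridge with greater difficulty than a hydrogen. The forecaster thought that the tether suits a five-membered ring, and it reasoned that a stable ring product should pull the barrier down somewhat. Weighing these points, the forecaster expected a barrier that would be demanding without being prohibitive. For the geometry, the forecaster expected the methyl carbon to bridge its old and new partners, and it thought that the old bond would be the tighter of the two.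

Now the height of the barrier. The calculation gives a barrier of 67.6 kcal/mol in electronic energy with zero-point energy at ωB97X-D3/def2-TZVP in the gas phase (above the reactant as the data set optimised it). On the barrier: the blind forecast of 42.0 kcal/mol for the barrier in electronic energy with zero-point energy at ωB97X-D3/def2-TZVP in the gas phase (above the reactant as the data set optimised it) came out 25.6 kcal/mol too low. For the balance of the two sides the calculation gives a -74.7 kcal/mol reaction energy in electronic energy with zero-point energy at ωB97X-D3/def2-TZVP in the gas phase (between the two sides as the data set optimised them). For the way back the calculation gives a reverse barrier in electronic energy with zero-point energy at ωB97X-D3/def2-TZVP in the gas phase (above the product as the data set optimised it) that comes to 142.3 kcal/mol.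

Next the geometry of the three-atom ring. In the calculation the saddle point has a single imaginary frequency of 806i cm-1. It shows C2-C7 at 1.92 Å and C2-C5 at 1.93 Å and C5-C7 at 2.19 Å at the transition state. On the breaking bond: the forecast of 1.95 Å for C2-C7 came out 0.03 Å too long, which counts as a hit. On the bond from the methyl carbon to C5: the forecast of 2.15 Å for C2-C5 came out 0.22 Å too long. Setting the two bonds of the methyl carbon side by side, C2-C7 at the transition state, 1.92 Å, and C2-C5, 1.93 Å, are about the same. For the two new bonds, C2-C5 at the transition state, 1.93 Å, is shorter than C5-C7, 2.19 Å.

How far has each bond changed at the saddle point? Here charges are IAO charges and bond orders are Wiberg bond orders in the IAO basis, at B3LYP-D3(BJ)/def2-SVP on the data set's geometries. The calculation gives C2-C7 with a bond order of 0.55 at the transition state, C2-C5 with a bond order of 0.51 and C5-C7 with a bond order of 0.38. On the methyl carbon's two bonds: at the transition state, C2-C5 and C2-C7 are about equally far along. On the whole set: on average the three forming and breaking bonds stand at 45% of their change in bond order at the transition state, and this is a central transition state. The bond from C5 to the oxygen is drawn double in the reactant and single in the product, and the calculation gives C5-O6 with a bond order of 1.18 at the transition state.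

Answer: a barrier of 67.6 kcal/mol in electronic energy with zero-point energy at ωB97X-D3/def2-TZVP in the gas phase (above the reactant as the data set optimised it); C2-C7 at 1.92 Å and C2-C5 at 1.93 Å and C5-C7 at 2.19 Å at the transition state.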